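Read off what sits at the reacting atoms in this drawing: `C[C:9](=[O:2])[CH:6]=[C:10]=[O:4].C1C[C:3](=[O:7])C1>>C[C:9]1=[CH:6][C:10](=[O:4])[O:7][C:3]2(CCC2)[O:2]1`. As drawn, from left to right, this step is a [4+2] cycloaddition of an alpha-oxoketene with a carbonyl compound to a 1,3-dioxin-4-one. What do you have on the left? In one molecule a methyl group sits on the carbonyl carbon C9, whose oxygen is O2, and C6, with its one hydrogen, stands between that carbonyl and the ketene carbon C10, which carries O4. The other molecule is cyclobutanone, a ketone in a four-membered carbon ring. Its carbonyl group is C3 with O7, and two ring methylene groups flank C3. And on the right? You see one molecule, with a six-membered ring that holds two oxygen atoms and shares one carbon with a four-membered ring. That shared carbon is C3, which now carries both O2 and O7. C10 and O4 are the carbonyl group of the new ring, and with O7 they make up an ester group. Which bonds are new? O2-C3 forms between the oxygen of the ketene molecule's carbonyl and the ketone carbon, and C10-O7 forms between the ketene carbon and the ketone oxygen. Which bonds are gone? You will find no pair of atoms bonded on the left and unbonded on the right. The change lies in the bond orders as drawn: O2-C9 drops to a single bond, C3-O7 drops to a single bond, C6-C10 drops to a single bond, and C9-C6 rises to a double bond. Everything here is at B3LYP-D3(BJ)/def2-SVP in the gas phase, the geometries and harmonic frequencies too; both reaction energies are taken between the separate, relaxed molecules of the two sides, the reactant side's energy being taken off the product side's; in this class two molecules become one. In electronic energy the reaction energy is -30.6 kcal/mol, with zero-point energy -25.2 kcal/mol: this step's correction comes to +5.4 kcal/mol. Joining two molecules into one turns part of their free motion into vibrations; each vibration holds zero-point energy even at absolute zero, and the product side carries more of that energy. Over all 22,029 computed steps in which two molecules become one, whatever their class, none larger than 28 non-hydrogen atoms, the corrections have their median at +4.5 kcal/mol; +3.4 kcal/mol to +5.6 kcal/mol holds four in five; for a similar step of a class not counted here: add 4.5 kcal/mol to its electronic reaction energy; margin 1.1 kcal/mol. That margin comes from the classes counted, most of them cycloadditions, and holds less often outside them. Among 473 counted steps of this class the median correction is +5.1 kcal/mol; +4.4 kcal/mol to +6.4 kcal/mol holds four in five; the step told here stands inside that range. With the class known, add 5.1 kcal/mol to a further step's electronic reaction energy to get the one with zero-point energy, with a margin of 1.3 kcal/mol, as far as that range reaches from the median; what the margin covers is the correction's spread, not the error of a reaction energy. For this step the count of molecules alone leads to -26.1 kcal/mol, the calculation to -25.2 kcal/mol: a gap of 0.9 kcal/mol, inside the count's margin of 1.1 kcal/mol. By the class's median, -30.6 kcal/mol plus 5.1 kcal/mol, the estimate for this step is -25.5 kcal/mol: a gap of 0.3 kcal/mol to the computed -25.2 kcal/mol, inside the class's margin of 1.3 kcal/mol; on this step the class's rule is the closer of the two.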